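`O=[N+]([O-])c1ccc([C:1](/[CH:8]=[CH:3]\[CH3:5])=[O:9])cc1>>O=[N+]([O-])c1ccc(/[C:1](=[CH:8]/[CH:3]=[CH2:5])[OH:9])cc1`

`COc1ccc([C:1](/[CH:8]=[CH:3]\[CH3:5])=[O:9])cc1>>COc1ccc(/[C:1](=[CH:8]/[CH:3]=[CH2:5])[OH:9])cc1`

The two reactions drawn here belong to one class: read from left to right, each is a [1,5] sigmatropic shift of hydrogen from a methyl group, cis to the carbonyl group, to the oxygen of an enone or enal, giving a dienol.

The 4-nitrophenyl member and the 4-methoxyphenyl member share one reacting chain. Each reactant is an aryl ketone: the carbonyl carbon C1 carries O9, the aryl ring and the alkene carbon C8; C8 is double-bonded to C3, and C3 bears the methyl carbon C5. In both reactions H5 passes from C5 to O9: the H5-O9 bond forms and the H5-C5 bond breaks. The drawn double bonds shift along the chain. C5-C3 rises to a double bond and C8-C1 rises to a double bond, while C3-C8 drops to a single bond and C1-O9 drops to a single bond. One group is changed, the aryl group on C1: the 4-nitrophenyl member has a nitro group on the ring, the 4-methoxyphenyl member a methoxy group. C1 is an atom whose bonds change, and the ring stands directly on it. The nitro or methoxy group itself is further off, on the ring carbon para to the one bonded to C1, and no bond to it forms or breaks. Each product is a dienol, with the hydroxyl oxygen O9 on C1, the aryl ring still in place, and a terminal methylene at C5.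

The geometries come from the gas phase for both media; either member's barrier starts from the reactant at its lowest located minimum; the kind of energy and the level stay the same throughout: electronic energy, at B3LYP-D3(BJ)/def2-SVP; which barrier is the lower is said only for gaps over 1.0 kcal/mol. For the 4-nitrophenyl member the barrier in the gas phase is 26.9 kcal/mol, for the 4-methoxyphenyl member it is 27.6 kcal/mol; the gap, 0.7 kcal/mol, is too close to call. In a conductor-like polarizable continuum model of acetonitrile one finds a barrier of 27.7 kcal/mol for the 4-nitrophenyl member and of 28.9 kcal/mol for the 4-methoxyphenyl member; between the two lies a gap of 1.2 kcal/mol, the 4-nitrophenyl member being the lower. Set against the gas phase, the conductor-like model of acetonitrile moves the 4-nitrophenyl member's barrier by +0.8 kcal/mol and the 4-methoxyphenyl member's by +1.3 kcal/mol: the gap (the 4-methoxyphenyl member's barrier less the 4-nitrophenyl member's) goes from +0.7 kcal/mol to +1.2 kcal/mol and so moves by 0.5 kcal/mol. Taking the counted pairs of the class together, 148 pairs of 120 reactions, a single barrier moves by a median of 1.1 kcal/mol, the gap of a pair by a median of 0.2 kcal/mol, signs left aside; eight of ten gaps stay within 0.4 kcal/mol; where the gap is called in the gas phase, in 54 pairs, the order holds in the conductor-like model of acetonitrile in 44, turns in none and is too close to call in 10; this pair is among those counted. Turning to a further pair of the class, take the gap in the gas phase as the estimate of the gap in the conductor-like model of acetonitrile, usually to within 0.4 kcal/mol; a barrier by itself moves by 1.1 kcal/mol in the median, at least twice as far as a gap (0.2 kcal/mol); these numbers are on the change of medium alone, not on how true the continuum model is. This pair's own move of the gap, 0.5 kcal/mol, lies beyond the 0.4 kcal/mol that covers eight cases of ten; and an order that cannot be called in the gas phase is called in the conductor-like model of acetonitrile: the lower barrier is the 4-nitrophenyl member's.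

How often such an estimate holds was counted on some computed cases of the class; for further cases it may hold less often.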